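`COC(=O)CC[C:2]1([Cl:4])[N:1]=[N:3]1>>COC(=O)CC[C:2][Cl:4].[N:1]#[N:3]`

`FC(F)(F)OC[C:2]1([Cl:4])[N:1]=[N:3]1>>FC(F)(F)OC[C:2][Cl:4].[N:1]#[N:3]`

One class holds both reactions shown: taken from left to right as drawn, either one is a loss of dinitrogen from a diazirine to a carbene.

Same in both reactions: the left-hand side is one molecule, a three-membered ring of C2, N1 and N3 with N1-N3 drawn as a double bond. C2 also carries Cl4 and a methylene carbon outside the ring. The right-hand side is two molecules: dinitrogen, built from N1 and N3, and a carbene whose divalent carbon is C2, bonded to Cl4 and that methylene carbon.

Note to self: the bond changes are identical for the (methoxycarbonyl)methyl member and the trifluoromethoxy member, so I write them once. C2-N1 breaks and C2-N3 breaks, and the ring is gone on the right-hand side. N1-N3 is a triple bond there, and this third bond between N1 and N3 is the one bond that the left-hand side lacks.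

The one change between the members is the group on that methylene carbon. The (methoxycarbonyl)methyl member has its group joined through a methylene carbon of the group, and the trifluoromethoxy member has its group joined through oxygen. One methylene carbon lies between the group and C2, on the left-hand side and the right-hand side alike, which puts the group beyond the atoms whose bonds change.

One definition serves both members: right-hand side less left-hand side, taken between the separate, relaxed molecules of the two sides; two reaction energies within 1.0 kcal/mol of each other are too close to call; otherwise the more negative one is named as the lower; only the medium changes; the reaction energies stay electronic and at B3LYP-D3(BJ)/def2-SVP; reactants and products keep their gas-phase structures, and the solvent model is applied to these in a single-point calculation.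

The (methoxycarbonyl)methyl member has a reaction energy of 14.1 kcal/mol in the gas phase, the trifluoromethoxy member one of 11.7 kcal/mol: a difference of 2.4 kcal/mol, and the trifluoromethoxy member lies lower.

The (methoxycarbonyl)methyl member's reaction energy in a conductor-like polarizable continuum model of acetonitrile amounts to 12.3 kcal/mol, the trifluoromethoxy member's to 9.7 kcal/mol, so that the trifluoromethoxy member lies 2.6 kcal/mol lower.

On paper, the trifluoromethoxy member's reaction forwards and the (methoxycarbonyl)methyl member's backwards add up to an exchange, whose energy is the trifluoromethoxy member's reaction energy less the (methoxycarbonyl)methyl member's.

As the medium changes, the (methoxycarbonyl)methyl member's reaction energy shifts by -1.8 kcal/mol, the trifluoromethoxy member's by -2.0 kcal/mol: the difference goes from -2.4 kcal/mol to -2.6 kcal/mol, a change of 0.2 kcal/mol.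

For this class the count runs over 75 pairs, which draw on 57 reactions: one reaction energy shifts by 1.6 kcal/mol and a pair's difference by 0.3 kcal/mol (median sizes); in eight pairs out of ten the difference changes by 0.5 kcal/mol at most; ranking is possible in the gas phase for 55 pairs: in the conductor-like model of acetonitrile the ranking comes out the same in 53, opposite in none, too close to call in 2; this pair is part of that count.

For a pair of the class that was not counted, take the difference as it stands in the gas phase and use that value in the conductor-like model of acetonitrile: eight pairs out of ten stay within 0.5 kcal/mol; the lower member stays the lower in 53 of 55 pairs that can be ranked; the 0.3 kcal/mol of a difference compares with 1.6 kcal/mol for a reaction energy on its own: at least double; agreement between the two settings is counted; the accuracy of the continuum model is a separate matter.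

The rule, applied to this pair, misses by 0.2 kcal/mol, within the 0.5 kcal/mol allowed; in the gas phase as in the conductor-like model of acetonitrile, the lower reaction energy belongs to the trifluoromethoxy member.

How often such an estimate holds was counted on some computed cases of the class; for further cases it may hold less often.

B3LYP-D3(BJ)/def2-SVP puts the gas-phase reaction energies too high: on the same geometries ωB97M-V/def2-TZVP gives +8.2 kcal/mol for the (methoxycarbonyl)methyl member and +5.5 kcal/mol for the trifluoromethoxy member.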